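Start with the groups around the reacting atoms in `N#C[C:8]1=[C:5](C#N)[C@H:4]2[CH2:9][CH2:11][C@@H:1]1[CH:3]=[C:2]2C(F)(F)F>>N#C[c:8]1[c:5](C#N)[cH:4][c:2](C(F)(F)F)[cH:3][cH:1]1.[CH2:9]=[CH2:11]`. The reacting atoms C4 and C1 each carry one hydrogen, and they are the two ring-junction carbons of the left-hand molecule. C4 is bonded to C5, which bears a cyano group, and to C2, which bears a trifluoromethyl group. C1 is bonded to C8, which bears the second cyano group, and to C3, which bears a hydrogen. C9 and C11 are methylene carbons, each with two hydrogens. The step drawn here, read from left to right, is a retro-Diels-Alder loss of an alkene from a bicyclooctadiene to an arene.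

The left side is one molecule, `N#C[C:5]1=[C:8](C#N)[C@H:1]2[CH:3]=[C:2](C(F)(F)F)[C@@H:4]1[CH2:9][CH2:11]2`. Three bridges link C1 and C4: one runs through C8 and C5, with a double bond between them; one runs through C3 and C2, also with a double bond; and one runs through the saturated pair C11 and C9. The right side is two molecules. One is the arene `N#C[c:8]1[cH:1][cH:3][c:2](C(F)(F)F)[cH:4][c:5]1C#N`, whose six-membered ring runs C8, C5, C4, C2, C3, C1. The other is ethene, `[CH2:9]=[CH2:11]`, made of C9 and C11.

Two bonds break, C4-C9 and C1-C11. No new bond joins atoms that were apart on the left. C11-C9 rises to a double bond. C4-C5, C4-C2, C8-C1 and C1-C3, drawn single on the left, gain double-bond character in the arene. C5-C8 and C3-C2, drawn double on the left, are ring bonds of the arene on the right. C4 and C1 each have three carbon neighbours on the left and two on the right.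

Only the level of the energy changes: the geometries are those of B3LYP-D3(BJ)/def2-SVP; the energies are electronic, in the gas phase; each reaction energy is taken between the separate, relaxed molecules of the two sides. The reaction energy of this step is 6.1 kcal/mol at M06-2X/def2-TZVP, 9.2 kcal/mol at ωB97M-V/def2-TZVP; the shift is +3.1 kcal/mol. In this class, with 149 steps counted, the same change of level shifts the reaction energy by +3.3 kcal/mol in the median, by +2.9 kcal/mol to +3.8 kcal/mol in eight of ten; this step is among those counted and lies inside that span. For a further step of this class, add 3.3 kcal/mol to its reaction energy at M06-2X/def2-TZVP to estimate the one at ωB97M-V/def2-TZVP; the margin is 0.5 kcal/mol (how far the span above reaches from its median); that margin is on the change of level alone. For this step the rule yields 6.1 kcal/mol plus 3.3 kcal/mol, that is 9.4 kcal/mol; the value computed at ωB97M-V/def2-TZVP is 9.2 kcal/mol; the difference, 0.2 kcal/mol, is inside the margin.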